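Three bonds form or break in `[H]/[N:4]=[C:8](\N)[O:5][CH2:6][O:3][CH2:2]C>>[O:3]=[CH2:6].C[CH2:2][NH:4][C:8](N)=[O:5]`. As drawn, the reactant is an open chain in which an imino carbon bearing an amino group is joined through oxygen to a methylene group, and that methylene through a second oxygen to an ethyl group. C2-N4 forms, while C2-O3 and C6-O5 break, and the chain falls into formaldehyde and an ethyl-substituted urea. In the calculation, the product end of the path is one complex in which the product molecules lie side by side.

The IAO charges on the labelled atoms, at B3LYP-D3(BJ)/def2-SVP, in e, each at the reactant end of the path, at the transition state and at the product end: C2 -0.03, -0.02, -0.12; O3 -0.38, -0.55, -0.38; C6 0.14, 0.17, 0.17; O5 -0.37, -0.39, -0.55; C8 0.44, 0.48, 0.50; N4 -0.58, -0.51, -0.35. O3 is the ether oxygen of the drawing, placed between the ethyl carbon C2 and the methylene carbon C6, and it ends as the carbonyl oxygen of formaldehyde; O3 is more negative at the transition state than at either end of the path: by 0.17 e than at the reactant end, by 0.17 e than at the product end.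

Again reactant end, transition state, product end of the path: the Wiberg orders (IAO basis, at B3LYP-D3(BJ)/def2-SVP) of the bonds that change: C2-N4 0.00, 0.38, 0.98; C2-O3 0.94, 0.38, 0.00; C6-O5 0.89, 0.67, 0.03; C6-O3 1.02, 1.33, 1.95; C8-O5 1.04, 1.21, 1.60; C8-N4 1.72, 1.51, 1.17. C2-O3 is the bond from the ethyl group to the ether oxygen, and C6-O5 is the bond from the methylene group to the oxygen on the imino carbon C8; at the transition state C2-O3, which breaks, has gone through 60% of its change in bond order, the most among the bonds that form or break, and C6-O5, which breaks, through 26%, the least. Over the bonds that form or break (C2-N4, C2-O3 and C6-O5), and not over those that only change their order, the synchronicity at the transition state comes to 0.78; at 1 all of them would have gone through the same share of their change in bond order. The Wiberg orders of an atom's own changing bonds, summed at the reactant end of the path, then at the transition state, then at the product end: O3 (C2-O3 and C6-O3): 1.96, 1.71, 1.95, with its lowest value at the transition state. Lowest at the transition state, by 0.10 or more against both ends, in 95, neither lowest nor highest by that much in 5, highest in 0: that is how the sum of the orders of an atom's changing bonds stands in every 100 labelled atoms, in the steps computed for this set as this one was, that have two or more such bonds and are more negative at the transition state than at either end of the path; O3 is among the 95 with the lowest sum at the transition state. For this transfer of the ethyl group from oxygen to the imine nitrogen through a ring of six reacting atoms, the computed path shows a barrier of 72.3 kcal/mol in electronic energy above the minimum at the reactant end of the path at ωB97M-V/def2-TZVP//B3LYP-D3(BJ)/def2-SVP in the gas phase.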